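In the reaction `C=CC[N:5]=[N+:8]=[N-:7].C[C:1](C)=[CH2:2]>>C=CC[N:5]1[N:8]=[N:7][C:1](C)(C)[CH2:2]1`, an allyl group sits on N5 of the azide, N8 stands between N5 and N7, and N7 bears no group at all. On the alkene, two methyl groups sit on C1 and two hydrogens on C2. The step drawn here, read from left to right, is a 1,3-dipolar cycloaddition of an azide to an alkene. The azide `C=CC[N:5]=[N+:8]=[N-:7]` is an unbranched chain of three nitrogen atoms attached to the allyl group, with a formal positive charge on N8 and a formal negative charge on N7. The alkene `[CH2:2]=[C:1](C)C` has C1 and C2 joined by a double bond. The product side holds one molecule, `C=CC[N:5]1[CH2:2][C:1](C)(C)[N:7]=[N:8]1`, which carries no formal charge and has a ring of five atoms running N5, N8, N7, C1, C2 and back to N5. N5-C2 forms, joining the allyl-bearing nitrogen to the methylene carbon. N7-C1 forms, joining the unsubstituted terminal nitrogen to the carbon with the two methyl groups. N5-N8 drops to a single bond, and C2-C1 drops to a single bond. All energies are electronic energies in the gas phase; each reaction energy is taken between the separate, relaxed molecules of the two sides; the geometries come from B3LYP-D3(BJ)/def2-SVP and stay the same at both levels. For this step the calculation gives a reaction energy of -22.7 kcal/mol at B3LYP/def2-SVP and of -29.3 kcal/mol at B3LYP-D3(BJ)/def2-SVP, a shift of -6.6 kcal/mol. For this class (636 counted steps), the median shift is -7.5 kcal/mol, with eight of ten between -9.2 kcal/mol and -6.0 kcal/mol; this step is among those counted and lies inside that span. As to a further step of the class, take 7.5 kcal/mol off its reaction energy at B3LYP/def2-SVP to estimate the one at B3LYP-D3(BJ)/def2-SVP, allowing 1.7 kcal/mol, as far as that span reaches from the median; what the margin covers is the shift's spread among the counted steps, not the error of either level. Applied to this step, the rule turns -22.7 kcal/mol into -30.2 kcal/mol (less 7.5 kcal/mol); the value computed at B3LYP-D3(BJ)/def2-SVP is -29.3 kcal/mol, a gap of 0.9 kcal/mol, inside the margin.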